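Question: which bonds does the step `CCOc1cc[c:3](-[c:7]2[n:6][o:1][c:9](=O)[o:5]2)cn1>>CCOc1cc[c:3]([N:6]=[C:7]=[O:5])cn1.O=[C:9]=[O:1]` make and break, and what stands at its reacting atoms?

As drawn, from left to right, this step is a loss of carbon dioxide from a dioxazolone to an isocyanate (the Lossen type).

C3-N6 forms, while C3-C7, N6-O1 and C9-O5 break. The reactant is one molecule of two rings joined by a single bond. One ring is a pyridine with an ethoxy group on a carbon next to the ring nitrogen. The other is a five-membered ring of two carbons, two oxygens and one nitrogen. C3 is the pyridine carbon that carries the link. It bears no hydrogen, has a hydrogen-bearing ring carbon on either side, and stands across the pyridine ring from the carbon with the ethoxy group. C7, at the other end of the link, is bonded to N6 and O5 in the second ring. N6 carries no hydrogen, and O1 joins it to C9, which holds a carbonyl oxygen outside the ring besides O5.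

The product side holds two separate molecules. One is the pyridine with the isocyanate group at C3, where N6 is the atom on the ring and C7 links N6 to O5. The other is carbon dioxide, built from C9, O1 and the carbonyl oxygen of C9. C7-O5 rises to a double bond, and O1-C9 rises to a double bond as well.

One set of geometries, optimised at B3LYP-D3(BJ)/def2-SVP, serves both levels; a reaction energy is the difference between the separate, relaxed molecules of the two sides; the energies are electronic, in the gas phase.

The reaction energy of this step is -43.0 kcal/mol at B3LYP/def2-SVP, -39.5 kcal/mol at B3LYP-D3(BJ)/def2-SVP; that is a shift of +3.5 kcal/mol.

For this class (256 counted steps), the same change of level shifts the reaction energy by +3.5 kcal/mol in the median, by +3.2 kcal/mol to +4.2 kcal/mol in eight of ten; among those counted, this step lies inside that span.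

Given a further step of the class, add 3.5 kcal/mol to its reaction energy at B3LYP/def2-SVP to estimate the one at B3LYP-D3(BJ)/def2-SVP, usually to within 0.7 kcal/mol, that span's farthest reach from its median; it is the shift's spread that the margin measures: how near either level comes to the true value is another matter.

Worked on this step, -43.0 kcal/mol plus 3.5 kcal/mol makes -39.5 kcal/mol: the value at B3LYP-D3(BJ)/def2-SVP, to the tenth.

How often such an estimate holds was counted on some computed cases of the class; for further cases it may hold less often.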